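Look at what the two paths share before you look at anything else. They start from the same pair of molecules, `CC/[CH:9]=[N+:5](/C)[O-:1]` and `C[C:6](C)=[CH2:2]`. In the first molecule C9 is double-bonded to N5, which carries a formal positive charge and a methyl group, and N5 is also bonded to O1, which carries the formal negative charge. C9 bears an ethyl group and a hydrogen. In the second molecule, C6 bears two methyl groups and C2 is a methylene end, and a double bond joins them.

What must happen on either path? Two new single bonds form, one from C9 to a carbon of the double bond and one from O1 to the other carbon. A five-membered ring closes, and N5 stays bonded to O1. C9-N5 drops to a single bond, and the carbon-carbon double bond drops to a single bond too.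

So where is the fork? It lies in which carbon meets which end. Take the path called substituted carbon at carbon, drawn as `CC/[CH:9]=[N+:5](/C)[O-:1].C[C:6](C)=[CH2:2]>>CC[C@H:9]1[N:5](C)[O:1][CH2:2][C:6]1(C)C`. Here C9-C6 forms and O1-C2 forms, and the product is `CC[C@H:9]1[N:5](C)[O:1][CH2:2][C:6]1(C)C`. Walk round that ring and you pass O1, C2, C6, C9 and N5, with the two methyl groups on C6, next to C9. Now take the path called substituted carbon at oxygen, drawn as `CC/[CH:9]=[N+:5](/C)[O-:1].C[C:6](C)=[CH2:2]>>CC[C@H:9]1[N:5](C)[O:1][C:6](C)(C)[CH2:2]1`. Here C9-C2 forms and O1-C6 forms, and the product is `CC[C@@H:9]1[CH2:2][C:6](C)(C)[O:1][N:5]1C`. Walk round this ring and you pass O1, C6, C2, C9 and N5, with the two methyl groups on C6, next to O1. You have the same five ring atoms in both products, in a different order.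

That leaves you with open questions. How far have the new bonds come at each transition state? How high is each barrier? Which path does the calculation favour, and by how much? What sets the two transition states apart?

At each transition state the reacting atoms form a ring of five atoms. To follow the new bonds you need a yardstick, and the bond orders are of Wiberg's kind, in the IAO basis, at B3LYP-D3(BJ)/def2-SVP.

Begin with substituted carbon at carbon. How far have its two new bonds come? C9-C6 has made 42% of its change in bond order at the transition state of the substituted carbon at carbon path, and O1-C2 has made 40% of its change in bond order.

Turn now to substituted carbon at oxygen, where C9 and O1 have exchanged their carbons. C9-C2 has made 41% of its change in bond order at the transition state of the substituted carbon at oxygen path, and O1-C6 has made 33% of its change in bond order.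

What about the energies? Here the level is ωB97M-V/def2-TZVP//B3LYP-D3(BJ)/def2-SVP in the gas phase, energies are told in electronic energy and a barrier is measured from the separated molecules, save where something else is named. How high, then, does each path stand? Going from the substituted carbon at carbon path to the substituted carbon at oxygen path lowers the barrier in electronic energy above the separated molecules at ωB97M-V/def2-TZVP//B3LYP-D3(BJ)/def2-SVP in the gas phase by 6.4 kcal/mol, from 21.6 kcal/mol to 15.2 kcal/mol. With both barriers in front of you, the verdict of the calculation is that the substituted carbon at oxygen path is favoured over the substituted carbon at carbon path, of the paths computed.

What sets the two transition states apart? Take the new bonds as a pair, and you see that the mean share of their change in bond order that the two forming bonds have made at the transition state of the substituted carbon at carbon path, 41%, and that at the transition state of the substituted carbon at oxygen path, 37%, are about the same. How evenly do the two bonds go on each path? The synchronicity at the transition state of the substituted carbon at oxygen path, 0.89, is smaller than that at the transition state of the substituted carbon at carbon path, 0.98. And where does each saddle point stand on its own path? The transition state of the substituted carbon at carbon path is central, and the transition state of the substituted carbon at oxygen path is early.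

Now go back to the two rings you walked round. What does each one come to, measured against its starting molecules? For that pair of products, the reaction energy in electronic energy between the separate, relaxed molecules of the two sides at ωB97M-V/def2-TZVP//B3LYP-D3(BJ)/def2-SVP in the gas phase on the substituted carbon at carbon path, -28.5 kcal/mol, is higher than that on the substituted carbon at oxygen path, -32.9 kcal/mol.

Last comes the pair of barriers at the geometry's own level, for you to set beside the gap above: the barrier in electronic energy above the separated molecules at B3LYP-D3(BJ)/def2-SVP in the gas phase on the substituted carbon at carbon path, 15.8 kcal/mol, is higher than that on the substituted carbon at oxygen path, 9.7 kcal/mol.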